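At the reactant end of the path stands `[H]/[O+]=C(/[C-:1]=[O+]\[H])[N:9]([NH-:8])[CH2:7]C`, with every bond still as drawn. N9 carries three partners: the terminal nitrogen N8, the methylene carbon C7 of an ethyl group, and a carbon that bears a protonated oxygen. That carbon is joined in turn to C1, which is drawn with a negative formal charge and with a protonated oxygen of its own. C7 and C1 are therefore separated by two atoms, N9 and the carbon between them.

The product is `[H]/[N:8]=[N:9]/C(O)=[C:1](/O)[CH2:7]C`. Here the ethyl group sits on C1, and N9 holds only N8 and the carbon of the enediol unit. Reading one structure against the other gives the list of changes. C7-N9 breaks. C7-C1 forms. N8 and N9, drawn with a single bond in the reactant, are drawn with a double bond in the product, and both oxygens are now plain hydroxyl groups on a carbon-carbon double bond.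

This leaves several things open. How high does the energy stand along the way, and where on the path is its top? Does the ethyl group let go of nitrogen and take hold of carbon at once, or in some sequence? And is there any resting place between the two ends?

Two conventions are needed for what comes next. For energies, unless something else is named, an energy here is an electronic energy at B3LYP-D3(BJ)/def2-SVP in the gas phase, and a barrier is counted from the minimum at the reactant end of the path. For the bonds, the bond orders are of Wiberg's kind, in the IAO basis and the charges are IAO charges.

The place to look now is C7 and its two possible partners, near the start of the stretch. According to the calculation, 3% into the stretch of the path in which the bonds change, the electronic energy at B3LYP-D3(BJ)/def2-SVP in the gas phase stands at 19.4 kcal/mol above the minimum at the reactant end of the path; C7-C1 is 2.57 Å long (bond order 0.04), C7-N9 is 1.67 Å long (0.83).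

Next comes the top of the path, where the same two distances around C7 are worth reading again. There, 40% into that stretch the energy stands at 44.0 kcal/mol; C7-C1 is 2.40 Å long (bond order 0.34), C7-N9 is 2.10 Å long (0.37).

How high is the climb as a whole? The computed path shows a barrier of 44.0 kcal/mol in electronic energy above the minimum at the reactant end of the path at B3LYP-D3(BJ)/def2-SVP in the gas phase. A single-point energy on the same geometries yields a barrier of 47.6 kcal/mol in electronic energy above the minimum at the reactant end of the path at ωB97M-V/def2-TZVP//B3LYP-D3(BJ)/def2-SVP in the gas phase.

Where does this top lie among the bond changes? By the bond orders, judged by how far the bond changes have come, the transition state is central.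

Is there a resting place on the way for the migrating ethyl group? In the calculation the path runs in one stage.

Beyond the top, the thing to watch is again C7, now on the product side, together with what remains of its link to nitrogen. On that side, 74% into the stretch of the path in which the bonds change, the electronic energy at B3LYP-D3(BJ)/def2-SVP in the gas phase stands at 18.9 kcal/mol above the minimum at the reactant end of the path; C7-C1 is 2.08 Å long (bond order 0.79), C7-N9 is 2.35 Å long (0.05).

That leaves the question of sequence for the two bonds at C7. Followed through their bond orders, along the path C7-N9 changes before C7-C1.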